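What did the forecaster have in hand, and what was missing? It had the drawn structures, the list of bonds that change, and the method. It had no energy, no length and no bond order from any calculation. The reactant is `C[C:1](C)([N:8]=[C:9]=[O:2])[C:6](=O)O` and the product is `C[C:1](C)=[N+:8]=[C-:9][O:2][C:6](=O)O`. In the reactant, C1 carries two methyl groups, the isocyanate group through N8, and the carboxyl carbon C6. In the product, C6 sits on O2, the former isocyanate oxygen. As drawn, C1-C6 breaks and C6-O2 forms, N8 bears a formal positive charge and C9 a formal negative one.

How would one reason from that alone? The forecaster pictured the carboxyl group migrating from C1 to O2 in one cyclic movement. It reasoned that the methyl groups on C1 should give some help as the carbon-carbon bond stretches. The forecaster judged O2 to be a weak nucleophile, so the new carbon-oxygen bond was expected to repay little of what the lost carbon-carbon bond costs. The forecaster thought the product much less stable than the reactant. From this it inferred that the transition state should look like the product, that C1-C6 would be well stretched there and that C6-O2 would be substantially made. The barrier was expected to be high, since an unactivated carbon-carbon bond would have to be cleaved with only weak assistance.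

What has to be known to test this? The geometry of the saddle point comes up at once, and with it the bond that is given up. The optimised reactant has a C1-C6 distance of 1.54 Å at the reactant end of the path, and at the top of the path the same pair of atoms shows a C1-C6 distance of 2.43 Å at the transition state. The forecast of 2.15 Å for C1-C6 was 0.28 Å too short.

And the bond that is made? The calculation finds a C6-O2 distance of 2.02 Å, against a C6-O2 distance of 1.36 Å at the product end of the path. On this second length, the blind forecast of 1.85 Å for C6-O2 at the transition state was 0.17 Å too short.

Lengths say where the atoms are; how far has each bond changed? A convention is needed for that question: the charges are IAO charges and the bond orders are of Wiberg's kind, in the IAO basis, at B3LYP-D3(BJ)/def2-SVP. The saddle point has a C1-C6 bond order of 0.24 at the transition state and a C6-O2 bond order of 0.34. Counted as progress, C1-C6 has made 74% of its change in bond order, and C6-O2 has made 34% of its change in bond order. As for the sequence, along the path C1-C6 changes before C6-O2. The neighbouring bonds of the chain from C1 to O2 can be asked about as well: the computed structure carries a C1-N8 bond order of 1.44 at the transition state and a C9-O2 bond order of 1.71.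

Where on the path does that place the saddle point? For the pair of bonds, the two forming and breaking bonds have made 54% of their change in bond order on average. The blind forecast that the transition state would be late does not hold: this is a central transition state.

What remains is the height of the climb, and an energy needs its terms stated: energies are given in electronic energy at ωB97M-V/def2-TZVP//B3LYP-D3(BJ)/def2-SVP in the gas phase, unless something else is named, and a barrier is counted from the minimum at the reactant end of the path. How does the product end stand against the reactant end? Here the computation yields a reaction energy of 55.1 kcal/mol in electronic energy between the minima at the two ends of the path at ωB97M-V/def2-TZVP//B3LYP-D3(BJ)/def2-SVP in the gas phase. And the saddle point itself? It comes out with a barrier of 99.0 kcal/mol in electronic energy above the minimum at the reactant end of the path at ωB97M-V/def2-TZVP//B3LYP-D3(BJ)/def2-SVP in the gas phase. Now the height: the blind forecast of 45.0 kcal/mol for the barrier in electronic energy above the minimum at the reactant end of the path at ωB97M-V/def2-TZVP//B3LYP-D3(BJ)/def2-SVP in the gas phase was 54.0 kcal/mol too low.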